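Bonds to account for, by label, reading off the drawn step: `CC(C)C[C:6]1=[C:5](C)[CH2:1][N:7]=[N:2][CH2:9]1>>CC(C)C[C:6]([C:5](C)=[CH2:1])=[CH2:9].[N:2]#[N:7]`.

C9-N2 and C1-N7 break. Those are the only two bonds that disappear outright, and both are carbon-nitrogen bonds of the ring. C9-C6 rises to a double bond, C5-C1 rises to a double bond, N7-N2 rises to a triple bond, and C6-C5 drops to a single bond. Note to self: each of those four pairs is already joined in the reactant, so nothing gets stitched between atoms that were apart.

Now the reactant on its own, `C[C:5]1=[C:6](CC(C)C)[CH2:9][N:2]=[N:7][CH2:1]1`. Walk the ring: C6, C5, C1, N7, N2, C9, back to C6. That is a six-membered ring, with one carbon-carbon double bond between C6 and C5 and one nitrogen-nitrogen double bond between N7 and N2, facing each other across the ring. C1 and C9 are the two methylene carbons, each bonded to a ring nitrogen on one side and to a carbon of the alkene on the other. C5 carries a methyl group and C6 an isobutyl group. Leave those two groups aside and the two halves of the ring have the same connectivity: the groups are all that tells C1 from C9.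

Cut both carbon-nitrogen bonds and N7 and N2 leave as dinitrogen, `N#N`. The four carbons stay connected as the chain C1, C5, C6, C9, which is the diene `[CH2:1]=[C:5](C)[C:6](=[CH2:9])CC(C)C`: a double bond at each end of the chain, a single bond in the middle, the methyl group still on C5, the isobutyl group still on C6. One molecule becomes two, and the ring is gone.

How high is the saddle point between ring and open chain?

No structure was relaxed in a solvent: each number there rests on single points at the gas-phase geometries and is set against the gas phase; energies are electronic, at B3LYP-D3(BJ)/def2-SVP, the barrier counted from the minimum at the reactant end of the path; 0.5 kcal/mol or less counts as about the same.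

In the calculation, this ring opening has a barrier of 11.6 kcal/mol in the gas phase.

In the conductor-like model acetonitrile raises the barrier by 2.3 kcal/mol and toluene raises it by 1.3 kcal/mol.

In SMD acetonitrile raises the barrier by 3.1 kcal/mol and toluene raises it by 1.8 kcal/mol.

For acetonitrile SMD leaves the barrier 0.8 kcal/mol above the conductor-like model's, the larger of the two gaps between the models.

Charges are IAO charges.

The labelled atoms are the six ring atoms as drawn, C1, C5, C6, C9, N2 and N7, and the bonds changing at them are C9-N2 and C1-N7, which break, C6-C5, which drops to a single bond, C9-C6 and C5-C1, which rise to double bonds, and N7-N2, which rises to a triple bond.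

Signs aside, the labelled atoms bear about as much charge at the transition state as at the reactant end of the path.

Take 100 steps computed alike whose labelled atoms bear about as much charge, signs aside, at the transition state: acetonitrile in the conductor-like model lowers the barrier in 51 of them, leaves it about the same in 33 and raises it in 16; this step is among the 16 with the higher barrier; in SMD acetonitrile raises this step's barrier.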